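Which bonds have to be made and broken in `C[C@@H:4]1[CH:2]=[C:3](CC#N)[CH2:9][C:8]1=[O:6]>>C/[CH:4]=[CH:2]/[C:3](CC#N)=[CH2:9].[C-:8]#[O+:6]`, with C4-C8 and C9-C8 as the two single bonds at the carbonyl carbon?

As drawn, from left to right, this step is a cheletropic loss of carbon monoxide from a cyclic ketone to a diene.

What is the reactant? It is a five-membered carbocycle holding one ketone, and the ring runs C8, C4, C2, C3, C9 and back to C8. C8 is the carbonyl carbon, double-bonded to O6. C4 bears a methyl group and one hydrogen, and it is a stereocentre as drawn. C2 bears one hydrogen and is double-bonded to C3. C3 bears a cyanomethyl group, and C9 is a ring methylene between C3 and C8. No bond of the cyanomethyl group changes.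

Which bonds are lost, and which are made? C4-C8 breaks and C9-C8 breaks, so the carbonyl carbon leaves the ring with O6 and nothing else. Two bonds break and none forms: no pair of atoms unbonded in the reactant is joined on the right.

What do the products hold that the reactant lacks? The ring is gone, and two molecules stand on the right. C4-C2 rises to a double bond, C3-C9 rises to a double bond, and C2-C3 drops to a single bond, which gives an open-chain diene. C4 is no longer a stereocentre, and its methyl group stands trans to C3 across the new double bond. C9 is now a terminal methylene. C8-O6 rises to a triple bond in carbon monoxide, drawn with a negative formal charge on C8 and a positive one on O6.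

In this class one molecule passes through the saddle point; level, geometries and harmonic frequencies: B3LYP-D3(BJ)/def2-SVP, gas phase; both barriers count from the reactant at its lowest located minimum. The energy that vibrations keep at absolute zero, the zero-point energy, differs between starting point and saddle point: that difference is added. 52.1 kcal/mol in electronic energy, 49.5 kcal/mol with zero-point energy: a correction of -2.6 kcal/mol. In the 383 reactions counted for this class the median correction is -2.5 kcal/mol, four in five from -2.8 kcal/mol to -2.3 kcal/mol. Among these reactions a correction of -2.5 kcal/mol brought the electronic barrier to the one with zero-point energy, within a margin of 0.3 kcal/mol, in at least four cases in five. 52.1 kcal/mol less 2.5 kcal/mol leaves 49.6 kcal/mol; computed: 49.5 kcal/mol; the gap, 0.1 kcal/mol, lies inside the margin.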